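`C[n:8]1[n:7][c:9](-c2ccncc2)[o:6][c:2]1=O`

Methyl on N8, a pyridine ring on C9, attached through the carbon opposite the pyridine nitrogen, and an exocyclic carbonyl oxygen on C2: that is what the drawing gives me straight away, `C[n:8]1[n:7][c:9](-c2ccncc2)[o:6][c:2]1=O>>C[N-:8][N+:7]#[C:9]c1ccncc1.O=[C:2]=[O:6]`. The reactant is a neutral five-membered ring of two nitrogens, two carbons and one oxygen, with no formal charges as drawn. Going round it for the record: N7 has no substituent and stands between N8 and C9, O6 stands between C9 and C2, and C2 is bonded to N8. Each of the two bonds that matter here has a substituted atom at one end: C9-O6 has the pyridine-bearing carbon, N8-C2 has the methyl-bearing nitrogen. Both of these bonds break in this step, C9-O6 and N8-C2, and the ring comes apart into two molecules. One is carbon dioxide, in which C2 holds O6 and the former carbonyl oxygen by double bonds. The other is an open chain with a new triple bond between C9 and N7, a formal positive charge on N7 and a formal negative charge on N8.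

This reaction's class has a card (a summary in numbers, counted over reactions of one class), which rests on 47 reactions of our own computing; each is, as drawn, a loss of carbon dioxide from a 1,3,4-oxadiazol-2(3H)-one to a nitrile imine; all of them start from a 3-methyl-1,3,4-oxadiazol-2-one with an aryl or hetaryl group at position 5, a 3-ethyl-1,3,4-oxadiazol-2-one with an aryl or hetaryl group at position 5, or a 5-methyl-1,3,4-oxadiazol-2-one with an aryl or hetaryl group on nitrogen 3. The setting: electronic energy, ωB97M-V/def2-TZVP//B3LYP-D3(BJ)/def2-SVP, the gas phase; a barrier is measured from the minimum at the reactant end of the path. 60.2 kcal/mol is the card's median barrier, and 58.5 kcal/mol to 62.3 kcal/mol holds eight of ten of its barriers. Estimating each member by the median of all the others gives a mean absolute error of 1.3 kcal/mol, and 79% of the members come out within two kcal/mol. The card's estimate for this reaction, made without it, comes to 60.1 kcal/mol. Computed, this reaction's barrier comes to 62.3 kcal/mol. That lies at the upper edge of the span of the card's middle eight tenths, within 0.1 kcal/mol of that end. The estimate came out 2.2 kcal/mol too low, a miss larger than the card's mean error of 1.3 kcal/mol. At the saddle point, C9-O6 measures 2.28 Å to 2.48 Å in eight of ten of the card's reactions, 2.46 Å by the card's estimate and 2.45 Å in the calculation; N8-C2 measures 1.66 Å to 1.77 Å in eight of ten of the card's reactions, 1.68 Å by the card's estimate and 1.69 Å in the calculation.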